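`[H]/[C-:2]=C(\O)[N+:7](=C)[CH:6]=C`

Question: what does a methyl group on C2, in place of hydrogen, do to the barrier and to the transition state of this shift of a vinyl group from nitrogen to carbon?

How high is the barrier in each case, and where do the two reacting bonds stand at the saddle point?

Start with the structures. The hydrogen member is `[H]/[C-:2]=C(\O)[N+:7](=C)[CH:6]=C` and it reacts as `[H]/[C-:2]=C(\O)[N+:7](=C)[CH:6]=C>>C=[CH:6]/[CH:2]=C(/O)[N:7]=C`. The carbon C2 carries the formal negative charge, and N7 carries the formal positive charge. C6 is the inner carbon of the vinyl group that is attached to N7. In the step, C2-C6 forms and C6-N7 breaks, and the product `C=C/C=C(/O)N=C` is drawn without formal charges. The methyl member, `C=[CH:6][N+:7](=C)/C(O)=[C-:2]/C`, goes through the same two changes and gives `C=[CH:6]/[C:2](C)=C(/O)[N:7]=C`. The varied group stands directly on C2, an atom that receives a new bond. Nothing else in the skeleton is altered.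

Now the energies. As a convention, energies are given in electronic energy at ωB97M-V/def2-TZVP//B3LYP-D3(BJ)/def2-SVP in the gas phase, unless something else is named, and a barrier is counted from the minimum at the reactant end of the path. According to the calculation, from the hydrogen member to the methyl member the barrier in electronic energy above the minimum at the reactant end of the path at ωB97M-V/def2-TZVP//B3LYP-D3(BJ)/def2-SVP in the gas phase goes down by 2.6 kcal/mol, from 17.1 kcal/mol to 14.5 kcal/mol.

Next, the transition states. The varied group stands on C2. The bond to ask about at once is C2-C6. The optimised saddle point has C2-C6 measuring 1.93 Å at the transition state of the hydrogen member. Its counterpart has C2-C6 measuring 1.96 Å at the transition state of the methyl member.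

How far has each bond come? Here the bond orders are of Wiberg's kind, in the IAO basis, at B3LYP-D3(BJ)/def2-SVP. In the parent case, at the transition state of the hydrogen member, C6-N7 is less advanced than C2-C6. With the substituent in place, at the transition state of the methyl member, C6-N7 is less advanced than C2-C6. Side by side, the two members are about the same in the C6-N7 distance, the share of its change in bond order that C2-C6 has made and the share of its change in bond order that C6-N7 has made, all at the transition state. As to the place on the path, the transition state is early in both members.

Where does the step end? The formal charges on C2 and N7 are gone in both products as drawn, and for the energy between the two ends of the path the reaction energy in electronic energy between the minima at the two ends of the path at ωB97M-V/def2-TZVP//B3LYP-D3(BJ)/def2-SVP in the gas phase for the hydrogen member, -68.2 kcal/mol, and that for the methyl member, -67.9 kcal/mol, are about the same.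

Finally, the barriers as they come out with the method that gave the geometries. The computed profile shows a barrier for the hydrogen member of 17.3 kcal/mol in electronic energy above the minimum at the reactant end of the path at B3LYP-D3(BJ)/def2-SVP in the gas phase. Beside it stands a barrier for the methyl member of 14.8 kcal/mol in electronic energy above the minimum at the reactant end of the path at B3LYP-D3(BJ)/def2-SVP in the gas phase.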